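Student: When someone quotes the barrier of this step, which number do they mean?

Tutor: Start with the bonds in `C1C[N+:5]([O-:8])=[CH:2]C1.C1C[C:3](=[O:4])C1>>C1C[N:5]2[O:8][C:3]3(CCC3)[O:4][C@@H:2]2C1`: C2-O4 and O8-C3 have to be made. No bond is drawn as breaking outright. C2-N5 drops to a single bond, and O4-C3 drops to a single bond. One partner is a ring of five atoms and the other a ring of four. In the first, N5 carries a formal positive charge and O8 a formal negative one. In the second, C3 and O4 are the carbonyl group. When the two new bonds have closed, N5, O8, C3, O4 and C2 are linked in a new ring, and C3 is shared with the ring of four.

The step drawn here, read from left to right, is a 1,3-dipolar cycloaddition of a nitrone to a carbonyl group.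

Now to your question. How high is the saddle point that joins these partners? And when the kind of energy changes, where does the barrier of that one saddle point stand? Let us fix a starting point: what follows is electronic energy at ωB97M-V/def2-TZVP on geometries from B3LYP-D3(BJ)/def2-SVP in the gas phase wherever nothing else is named, with each barrier counted from the separated molecules.

On that footing, the step has a 5.8 kcal/mol barrier in electronic energy above the separated molecules at ωB97M-V/def2-TZVP//B3LYP-D3(BJ)/def2-SVP in the gas phase. The saddle point stays the same from here on, and only the kind of energy changes. Zero-point energy comes first, with a 7.8 kcal/mol barrier in electronic energy with zero-point energy above the separated molecules at ωB97M-V/def2-TZVP//B3LYP-D3(BJ)/def2-SVP in the gas phase. Enthalpy comes next, with a 6.9 kcal/mol barrier in enthalpy above the separated molecules at ωB97M-V/def2-TZVP//B3LYP-D3(BJ)/def2-SVP in the gas phase.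

The quantity that enters the rate constant is the difference between the saddle point and the separated reactants at a given temperature and standard state, with all thermal terms counted.

The harmonic treatment yields a 21.6 kcal/mol barrier in free energy (harmonic, 1 atm) above the separated molecules at ωB97M-V/def2-TZVP//B3LYP-D3(BJ)/def2-SVP in the gas phase. Treating the low modes differently yields a 21.3 kcal/mol barrier in free energy (low modes after Grimme, 1 atm) above the separated molecules at ωB97M-V/def2-TZVP//B3LYP-D3(BJ)/def2-SVP in the gas phase. Then comes the choice of standard state, which brings us to a 19.7 kcal/mol barrier in free energy (harmonic, 1 M) above the separated molecules at ωB97M-V/def2-TZVP//B3LYP-D3(BJ)/def2-SVP in the gas phase. With both choices made, the calculation places the saddle point at a 19.4 kcal/mol barrier in free energy (low modes after Grimme, 1 M) above the separated molecules at ωB97M-V/def2-TZVP//B3LYP-D3(BJ)/def2-SVP in the gas phase. So each of these is the barrier, provided its label travels with it.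

Finally, where does the step lead? The step has a -10.5 kcal/mol reaction energy in electronic energy between the minima at the two ends of the path at ωB97M-V/def2-TZVP//B3LYP-D3(BJ)/def2-SVP in the gas phase. The geometry level gives a -3.7 kcal/mol reaction energy in electronic energy between the minima at the two ends of the path at B3LYP-D3(BJ)/def2-SVP in the gas phase.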